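`C=C1C/[C:2]1=[N:6]/[CH:1]=O`

Two bonds change partners in this step: C1-H1 breaks and C2-H1 forms. In the reactant `C=C1C/[C:2]1=[N:6]/[CH:1]=O` the hydrogen H1 stands on the formyl carbon C1, which also carries a doubly bonded oxygen and is joined by a single bond to N6. N6 in turn is doubly bonded to C2, a carbon of the three-membered ring that also holds an exocyclic methylene group. In the product `C=C1C[CH:2]1[N:6]=[C:1]=O` the former H1 stands on C2. The drawn structures show what goes along with this shift: C2-N6 drops to a single bond, and C1-N6 rises to a double bond, so that N6, C1 and the oxygen make up an isocyanate group on a ring carbon that now bears four single bonds. The hydrogen moves from C1 to C2 across N6, and at the saddle point the reacting atoms C1, N6, C2 and H1 form a ring of four atoms.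

The saddle point and the minima on both sides of it were optimised at B3LYP-D3(BJ)/def2-SVP; every other level enters as a single point on those geometries. Two questions are open. How high is the barrier of this hydrogen shift at each level? And how much does the number move when the level is changed while the geometries stay as they are?

An energy needs its convention: what follows is electronic energy at B3LYP-D3(BJ)/def2-SVP in the gas phase wherever nothing else is named, with each barrier counted from the minimum at the reactant end of the path. For the climb from the reactant minimum to the saddle point, the calculation gives this result: on the geometries optimised at B3LYP-D3(BJ)/def2-SVP, the saddle point's and those of the minima on both sides, the barrier in electronic energy above the minimum at the reactant end of the path in the gas phase comes to 59.0 kcal/mol at B3LYP/def2-SVP, 62.3 kcal/mol at M06-2X/def2-TZVP, 60.8 kcal/mol at ωB97M-V/def2-TZVP and 59.1 kcal/mol at B3LYP-D3(BJ)/def2-SVP.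

The reaction energies make up a second set. At the geometry's own level the calculation gives a reaction energy of -26.8 kcal/mol in electronic energy between the minima at the two ends of the path at B3LYP-D3(BJ)/def2-SVP in the gas phase. With the dispersion term left out it gives a reaction energy of -27.2 kcal/mol in electronic energy between the minima at the two ends of the path at B3LYP/def2-SVP//B3LYP-D3(BJ)/def2-SVP in the gas phase. The next functional yields a reaction energy of -27.5 kcal/mol in electronic energy between the minima at the two ends of the path at M06-2X/def2-TZVP//B3LYP-D3(BJ)/def2-SVP in the gas phase. The last one yields a reaction energy of -26.3 kcal/mol in electronic energy between the minima at the two ends of the path at ωB97M-V/def2-TZVP//B3LYP-D3(BJ)/def2-SVP in the gas phase.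

Now the shifts of the barrier against the geometry's own level, in the same order of levels. As for the dispersion term, at B3LYP-D3(BJ)/def2-SVP, in electronic energy, the D3(BJ) dispersion term moves the barrier, counted from the minimum at the reactant end of the path, by 0.1 kcal/mol, which counts as about the same. For the second functional, going from B3LYP-D3(BJ)/def2-SVP to M06-2X/def2-TZVP//B3LYP-D3(BJ)/def2-SVP, in electronic energy in the gas phase, raises the barrier, counted from the minimum at the reactant end of the path, by 3.2 kcal/mol. For the third, going from B3LYP-D3(BJ)/def2-SVP to ωB97M-V/def2-TZVP//B3LYP-D3(BJ)/def2-SVP, in electronic energy in the gas phase, raises the barrier, counted from the minimum at the reactant end of the path, by 1.7 kcal/mol.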